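The question is how the two ends of `[S-][N+]#Cc1ccc(C2CC2)cc1` add across the double bond of `C=CC`, and what separates the two resulting transition states.

Start with the drawn structures. In `c1cc([C:6]#[N+:4][S-:9])ccc1C1CC1` a chain of three atoms runs from C6 through N4 to S9. C6 bears a benzene ring, and that ring carries a cyclopropyl group in the para position. N4 has the formal positive charge, and the terminal S9 has the formal negative charge. In `C[CH:1]=[CH2:8]` C1 bears the methyl group and one hydrogen, while C8 is the unsubstituted methylene end. C6 and S9 each need one alkene carbon, and two pairings exist.

The first is the substituted carbon at sulfur path, `c1cc([C:6]#[N+:4][S-:9])ccc1C1CC1.C[CH:1]=[CH2:8]>>C[C@H:1]1[S:9][N:4]=[C:6](c2ccc(C3CC3)cc2)[CH2:8]1`. Here C6-C8 forms and S9-C1 forms, C8-C1 drops to a single bond, and C6-N4 drops to a double bond. Around the new ring the atoms run S9, N4, C6, C8, C1.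

The second is the substituted carbon at carbon path, `c1cc([C:6]#[N+:4][S-:9])ccc1C1CC1.C[CH:1]=[CH2:8]>>C[C@@H:1]1[C:6](c2ccc(C3CC3)cc2)=[N:4][S:9][CH2:8]1`. Here C6-C1 forms and S9-C8 forms, C1-C8 drops to a single bond, and C6-N4 again drops to a double bond. Around this ring the atoms run S9, N4, C6, C1, C8.

Each product is a five-membered ring of sulfur, nitrogen and three carbons, and the formal charges of the starting chain are gone from the drawing. The benzene ring and the cyclopropyl group stand outside the bonds that change, on either path. The two products differ in one respect: the carbon with the methyl group is bonded to sulfur in the first and to the aryl-bearing carbon in the second.

Three questions remain open. How long are the forming bonds at each transition state? How high is each barrier? What sets the two transition states apart?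

Begin with the geometry. For the pairing of C6 with C8, the optimised structure has lengths of 2.24 Å for C6-C8 and 2.80 Å for S9-C1 at the transition state of the substituted carbon at sulfur path. For the pairing of C6 with C1, the optimised structure has lengths of 2.27 Å for C6-C1 and 2.70 Å for S9-C8 at the transition state of the substituted carbon at carbon path.

The next measure rests on bond orders, and bond orders are Wiberg bond orders in the IAO basis, at B3LYP-D3(BJ)/def2-SVP. The structure with C6-C8 and S9-C1 has a synchronicity of 0.92 at the transition state of the substituted carbon at sulfur path. The structure with C6-C1 and S9-C8 has a synchronicity of 0.97 at the transition state of the substituted carbon at carbon path.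

Now the energies, both taken from the same starting molecules. The level is ωB97M-V/def2-TZVP//B3LYP-D3(BJ)/def2-SVP in the gas phase and the energies are given in electronic energy, unless something else is named; a barrier is counted from the separated molecules. Set side by side, from the substituted carbon at carbon path to the substituted carbon at sulfur path the barrier in electronic energy above the separated molecules at ωB97M-V/def2-TZVP//B3LYP-D3(BJ)/def2-SVP in the gas phase goes down by 1.1 kcal/mol, from 11.0 kcal/mol to 9.9 kcal/mol. That gap gives the verdict on the two pairings: the substituted carbon at sulfur path is favoured over the substituted carbon at carbon path, of the paths computed.

What, then, separates the two transition states? The first thing to ask is where each one stands along its path. The transition state is early in both paths.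

How much of their change in bond order have the forming bonds made at those points? The mean share of their change in bond order that the two forming bonds have made at the transition state of the substituted carbon at carbon path, 28%, and that at the transition state of the substituted carbon at sulfur path, 27%, are about the same.

What of the two ring products, measured against the starting molecules? The reaction energy in electronic energy between the separate, relaxed molecules of the two sides at ωB97M-V/def2-TZVP//B3LYP-D3(BJ)/def2-SVP in the gas phase on the substituted carbon at carbon path, -51.0 kcal/mol, and that on the substituted carbon at sulfur path, -51.8 kcal/mol, are about the same.

A final comparison concerns the barriers at the level used for the geometries, for the reader to set beside the gap given above. The barrier in electronic energy above the separated molecules at B3LYP-D3(BJ)/def2-SVP in the gas phase on the substituted carbon at sulfur path, 5.3 kcal/mol, is lower than that on the substituted carbon at carbon path, 6.6 kcal/mol.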